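`CO[c:8]1o[cH:7][cH:4][cH:9]1.c1csc([CH:1]=[O:3])c1`

Six atoms make up the ring in which the bonds change: C1, O3, C8, C9, C4 and C7. Four of them, C7, C4, C9 and C8, belong to the methoxy-substituted furan `CO[c:8]1[cH:9][cH:4][cH:7]o1`. The other two, C1 and O3, are the aldehyde group of `[O:3]=[CH:1]c1cccs1`. In the same step C7-C1 forms and C8-O3 forms. C7-C4 drops to a single bond, C9-C8 drops to a single bond, C1-O3 drops to a single bond, and C4-C9 rises to a double bond. The product is the bicyclic `CO[C@@]12C=C[C@@H](O1)[C@@H](c1cccs1)O2`, and the saddle point that leads to it is the exo one.

How high is the barrier? A sceptic asks back: which kind of energy, counted from where, at which level? These things have to be fixed before any value means anything. Here the level is ωB97M-V/def2-TZVP//B3LYP-D3(BJ)/def2-SVP in the gas phase and the energies are given in electronic energy, unless something else is named; a barrier is counted from the separated molecules.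

With that settled, the calculation finds a barrier in electronic energy above the separated molecules at ωB97M-V/def2-TZVP//B3LYP-D3(BJ)/def2-SVP in the gas phase that comes to 17.1 kcal/mol.

What happens when the vibrations are let in? The next kind is a barrier in electronic energy with zero-point energy above the separated molecules at ωB97M-V/def2-TZVP//B3LYP-D3(BJ)/def2-SVP in the gas phase that comes to 18.4 kcal/mol. The enthalpy of activation is the enthalpy of the saddle point minus that of the starting molecules, thermal terms included. For this step it appears as a barrier in enthalpy above the separated molecules at ωB97M-V/def2-TZVP//B3LYP-D3(BJ)/def2-SVP in the gas phase that comes to 17.7 kcal/mol.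

What does the free energy make of the same saddle point? The harmonic treatment yields a barrier in free energy (harmonic, 1 atm) above the separated molecules at ωB97M-V/def2-TZVP//B3LYP-D3(BJ)/def2-SVP in the gas phase that comes to 31.6 kcal/mol. As a shift, going from electronic energy to free energy (harmonic, 1 atm) at B3LYP-D3(BJ)/def2-SVP in the gas phase raises the barrier, counted from the separated molecules, by 14.5 kcal/mol. Does the standard state matter? The same treatment at the other standard state has a barrier in free energy (harmonic, 1 M) above the separated molecules at ωB97M-V/def2-TZVP//B3LYP-D3(BJ)/def2-SVP in the gas phase that comes to 29.7 kcal/mol.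

How far does the value depend on the level, with the geometries left untouched? Side by side, keeping the structures of the saddle point and of the minima on both sides as B3LYP-D3(BJ)/def2-SVP gave them, the barrier in electronic energy above the separated molecules in the gas phase is 16.5 kcal/mol at B3LYP-D3(BJ)/def2-SVP, 15.4 kcal/mol at B3LYP-D3(BJ)/6-31G(d), 20.6 kcal/mol at B3LYP-D3(BJ)/def2-TZVP, 21.3 kcal/mol at ωB97X-D/def2-TZVP and 17.1 kcal/mol at ωB97M-V/def2-TZVP. Measured as a shift, set against B3LYP-D3(BJ)/def2-SVP, B3LYP-D3(BJ)/def2-TZVP//B3LYP-D3(BJ)/def2-SVP raises the barrier, counted from the separated molecules, by 4.1 kcal/mol, both in electronic energy in the gas phase. Likewise, set against B3LYP-D3(BJ)/def2-SVP, ωB97X-D/def2-TZVP//B3LYP-D3(BJ)/def2-SVP raises the barrier, counted from the separated molecules, by 4.8 kcal/mol, both in electronic energy in the gas phase.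

One question on the free energy is still open: how are the low modes handled? With the other treatment of them, the computed result is a barrier in free energy (low modes after Grimme, 1 atm) above the separated molecules at ωB97M-V/def2-TZVP//B3LYP-D3(BJ)/def2-SVP in the gas phase that comes to 32.4 kcal/mol.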